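How high is the barrier of this step at rhodium? The drawing sets it out: `[Rh+2:4]<-1<-2<-3<-4([O:3]C(=[O:1])C)(<-[n:6]5c(-c6nnn([cH:5]6)C)cc(cc5Cc5c(F)cccc5)C(NCC)=O)<-[c]5([c-]1([c]2(C)[c]3([c]45C)C)C)C>>[Rh+2:4]<-1<-2<-3<-4<-5(<-[O:3]=C(C)[OH:1])([c:5]6c(nnn6C)-c6cc(cc([n:6]65)Cc5c(F)cccc5)C(NCC)=O)<-[c-]5([c]1(C)[c]4(C)[c]2([c]35C)C)C`. What happens here is a carbon-hydrogen cleavage at rhodium in which a bound carboxylate takes the hydrogen. As drawn, Rh4-C5 and H5-O1 form, and C5-H5 breaks. The origin of both energies and geometries is OrbMol v2, which is a neural network potential. The ligands on Rh4 at the start include pentamethylcyclopentadienyl and acetate. The acetate sits on Rh4 through O3, and O1 is its carbonyl oxygen. The pyridine ring sits on the metal through N6, and on the ring carbon next to N6 hangs the triazole whose carbon C5 carries H5. At the start C5 is within reach of Rh4, a contact that is not drawn. The system is a singly charged cation, taken without a counterion. In the end form a chelate ring through N6 and C5 stands on Rh4, and acetic acid stays on the metal through O3.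

The forecaster, who saw the drawing, the type of step and a note on the start and no number, took C5 to be leaning on an unsaturated metal already, so that much of the cost of bringing the bond to rhodium was paid at the start. It read the step as a pre-organised, ambiphilic transfer, with the metal accepting electron density from the bond while O1 pulled the proton. The electron-rich ring on the metal was judged to push the barrier up somewhat, but the forecaster held that the neighbouring ring nitrogens and the cationic framework made the triazole bond unusually acidic and that acetate was a competent internal base, and it settled on a low barrier. The amide and fluorobenzyl groups it set aside as remote, allowing only some crowding from the benzyl group beside N6. For the end it weighed a strong bond from rhodium to the azole carbon in a chelate against the loss of the ion-pair-like contact between rhodium and acetate, and it looked for only moderate exothermicity. It placed the saddle point fairly central, with the metal-carbon bond almost formed, given the contact at the start.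

The calculation divides into energies and geometry. OrbMol v2 was fitted to ωB97M-V/def2-TZVPD; a small network trained at this level on similar steps corrected the electronic energies. The barrier counts from the form with one free carboxylate arm, not from the chelate. Values are gas-phase electronic energy, counted from the first minimum. The step takes a climb of 11.0 kcal/mol to the saddle point. The barrier belongs to one starting conformer. For the barrier the guess, 11.0 kcal/mol, equals what was computed. The end lies 1.1 kcal/mol below the start, which leaves a return barrier of 12.1 kcal/mol. On the end minus the start the forecaster said -5.0 kcal/mol, which is 3.9 kcal/mol too low. The electronic energies hold no zero-point energy.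

The geometry follows the bonds in play. Rh4-C5 goes from 2.62 Å in the reactant form to 2.26 Å at the saddle point and to 2.03 Å in the product form. The guess for Rh4-C5 in the transition state, 2.15 Å, lay 0.11 Å too short. C5-H5 goes from 1.07 Å in the reactant form to 1.35 Å in the transition state. On C5-H5 at the transition state the forecaster offered 1.32 Å, which is 0.03 Å too short. At the transition state H5-O1 is 1.27 Å, in the product form 0.98 Å, and at the transition state the angle C5-H5-O1 comes to 174°. The remaining contacts on the metal complete the picture. In the reactant form Rh4-N6 is 2.14 Å, at the saddle point 2.15 Å, in the product form 2.17 Å, and Rh4-O3 measures 2.10 Å at the saddle point, against 2.06 Å in the reactant form and 2.17 Å in the product form. At the saddle point the angle N6-Rh4-C5 is 77°, in the product form 78°, and the angle O3-Rh4-C5 measures 96° at the saddle.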